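`[H]/N=[C:7]1\[O:9][CH2:4][CH2:3]1`

Before anything is believed about this reaction, it pays to fix which atoms take part. The ring in which the bonds change has four members: C7, O9, C4 and C3. In the reactant `[H]/N=[C:7]1\[O:9][CH2:4][CH2:3]1` these four are the whole ring. C7 also carries an imine nitrogen outside it, and that nitrogen bears a hydrogen. C7 is joined to O9, O9 to the methylene carbon C4, C4 to the methylene carbon C3, and C3 closes back to C7.

The products are `[CH2:4]=[CH2:3]` and `N=[C:7]=[O:9]`. Reading the two sides against each other names the changes. C7-C3 breaks. C4-O9 breaks. C3-C4 rises to a double bond, and C7-O9 rises to a double bond. The exocyclic nitrogen stays on C7 throughout. The whole change is written `[H]/N=[C:7]1\[O:9][CH2:4][CH2:3]1>>[CH2:4]=[CH2:3].N=[C:7]=[O:9]`.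

That much the drawings tell; the rest they leave open. How high does the energy go on the way? Where along the path does the transition state lie? How far has each of the two breaking bonds come when it is reached? Does the path pass through one stage or through several?

A sceptic needs conventions before any number. On energies: what follows is electronic energy at B3LYP-D3(BJ)/def2-SVP in the gas phase wherever nothing else is named, with each barrier counted from the minimum at the reactant end of the path. On bonds: by bond order is meant the Wiberg bond order in the IAO basis.

Now the path itself, taken from the reactant end. What is worth looking at near the start of the stretch is where the two ring bonds marked for breaking stand, and what the energy is there. In the calculation, at 4% of the stretch of the path in which the bonds change the electronic energy at B3LYP-D3(BJ)/def2-SVP in the gas phase is 15.7 kcal/mol above the minimum at the reactant end of the path, with C7-C3 at 1.52 Å (bond order 0.95), C4-O9 at 1.73 Å (0.83).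

The next thing to know is where the top lies. On this the calculation is definite: the transition state comes at 56% of the stretch of the path in which the bonds change. What matters at that place is again the pair of breaking bonds: at 56% of the stretch of the path in which the bonds change the electronic energy at B3LYP-D3(BJ)/def2-SVP in the gas phase is 53.1 kcal/mol above the minimum at the reactant end of the path, with C7-C3 at 1.84 Å (bond order 0.51), C4-O9 at 2.12 Å (0.23). A position on the path is one measure; the state of the bonds is another, and judged by how far the bond changes have come, the transition state is late.

Are the two breaking bonds equally placed at the top? The computed bond orders say that C4-O9 is further along than C7-C3 at the transition state. A further check is where each bond passes the middle of its own change. For the carbon-oxygen bond, C4-O9 is half changed at 44% of the stretch of the path in which the bonds change. For the carbon-carbon bond, C7-C3 is half changed at 57% of that stretch.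

Is there any halt between the two ends of the path? As computed, the path has a single stage.

Then the height, which is the number a reader will carry away, so it has to be asked at what level it is given. The path's own top corresponds to a barrier in electronic energy above the minimum at the reactant end of the path at B3LYP-D3(BJ)/def2-SVP in the gas phase that comes to 53.1 kcal/mol. A second energy evaluation on the same geometries gives a barrier in electronic energy above the minimum at the reactant end of the path at ωB97M-V/def2-TZVP//B3LYP-D3(BJ)/def2-SVP in the gas phase that comes to 56.2 kcal/mol.

What remains is the far side of the top. There the thing to inspect is what is still left of the two old ring bonds as the ethene and the isocyanic acid fragments part, and the optimised path shows that at 76% of the stretch of the path in which the bonds change the electronic energy at B3LYP-D3(BJ)/def2-SVP in the gas phase is 43.1 kcal/mol above the minimum at the reactant end of the path, with C7-C3 at 2.02 Å (bond order 0.21), C4-O9 at 2.23 Å (0.06).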